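I start with what sits on the reacting atoms. In `COC(=O)[C:6](C#N)=[N+:3]=[N-:7]` the carbon C6 carries a methyl ester group and a cyano group, and it is joined to N3, which is joined to the terminal N7. In `N#C[CH:1]=[CH2:9]` the carbon C1 carries a cyano group and C9 is a plain methylene end. Two bonds must be made. C6-C1 forms. N7-C9 forms. That closes the ring of `COC(=O)[C@@:6]1(C#N)[N:3]=[N:7][CH2:9][C@H:1]1C#N`, and the reacting atoms C6, N3, N7, C9 and C1 make a ring of five atoms at the transition state, with the ester carbonyl group s-cis to the reacting C6-N3 double bond. C6 ends up with four carbon or nitrogen neighbours, next to the cyano-bearing C1.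

Now the height of the climb, before any number. The forecaster reasoned that both partners are electron-poor, so that the orbital match should be mediocre. It reasoned that the substituents around the two joining carbons should get in each other's way. The forecaster thought the s-cis arrangement would add a small penalty. For the reaction energy, the forecaster argued that trading pi bonds for two sigma bonds should pay off strongly, though it expected the loss of the diazo stabilisation to cost something.

I need a convention for the energies: barriers are counted from the separated molecules; unless something else is named they are given in electronic energy, in the gas phase, at ωB97M-V/def2-TZVP//B3LYP-D3(BJ)/def2-SVP. For this saddle point I get a 20.1 kcal/mol barrier in electronic energy above the separated molecules at ωB97M-V/def2-TZVP//B3LYP-D3(BJ)/def2-SVP in the gas phase. The blind forecast of 14.0 kcal/mol for the barrier in electronic energy above the separated molecules at ωB97M-V/def2-TZVP//B3LYP-D3(BJ)/def2-SVP in the gas phase lies 6.1 kcal/mol under the calculated value. On the product side stands a -23.6 kcal/mol reaction energy in electronic energy between the separate, relaxed molecules of the two sides at ωB97M-V/def2-TZVP//B3LYP-D3(BJ)/def2-SVP in the gas phase. As for that energy, the blind forecast of -30.0 kcal/mol for the reaction energy in electronic energy between the separate, relaxed molecules of the two sides at ωB97M-V/def2-TZVP//B3LYP-D3(BJ)/def2-SVP in the gas phase lies 6.4 kcal/mol under the calculated value.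

Next I keep the geometries and change the level only: with the saddle point and the minima on both sides kept as optimised at B3LYP-D3(BJ)/def2-SVP, the barrier in electronic energy above the separated molecules in the gas phase comes to 15.0 kcal/mol at B3LYP-D3(BJ)/def2-SVP, 18.5 kcal/mol at B3LYP-D3(BJ)/def2-TZVP, 22.6 kcal/mol at ωB97X-D/def2-TZVP and 20.1 kcal/mol at ωB97M-V/def2-TZVP. I take the shifts one at a time. With the triple-zeta basis, in electronic energy in the gas phase, the change from B3LYP-D3(BJ)/def2-SVP to B3LYP-D3(BJ)/def2-TZVP//B3LYP-D3(BJ)/def2-SVP raises the barrier, counted from the separated molecules, by 3.5 kcal/mol. With the other functional, in electronic energy in the gas phase, the change from B3LYP-D3(BJ)/def2-SVP to ωB97X-D/def2-TZVP//B3LYP-D3(BJ)/def2-SVP raises the barrier, counted from the separated molecules, by 7.6 kcal/mol.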